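`C/[C:7](N)=[C:3](\O)[CH:6]=[O:1]`

The ring in which the bonds change has four atoms at the saddle point, C7, C3, C6 and O1, and the reaction as drawn is `C/[C:7](N)=[C:3](\O)[CH:6]=[O:1]>>C[C@@:7]1(N)[O:1][CH:6]=[C:3]1O`.

This step is classed by the bonds that change in it: a carbon-oxygen bond forms, a carbon-carbon single bond becomes a double bond, a carbon-carbon double bond becomes a single bond and a carbon-oxygen double bond becomes a single bond; the other members are steps that start from one molecule, taken from a public data set and computed anew, that share this pattern. Membership goes by the changing bonds and by which of them share an atom, not by what else the molecule bears; the largest member has 8 non-hydrogen atoms.

What is the starting molecule? It is an open chain of four carbons, with a carbon-carbon double bond between C7 and C3. C7 carries a methyl group and an amino group. C3 carries a hydroxyl group. C6 is an aldehyde carbon, with one hydrogen and a double bond to O1.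

Which bonds change, and between which atoms? C7 and O1 are the two ends of the stretch C7, C3, C6, O1, and they are not bonded in the reactant. C7-O1 forms. C3-C7 drops to a single bond. C3-C6 rises to a double bond. C6-O1 drops to a single bond.

What is new in the product? It holds a four-membered ring of one oxygen and three carbons. C7 is now a saturated ring carbon bearing the methyl group, the amino group and O1, and it is a stereocentre, drawn with one configuration. C3 bears the hydroxyl group on the ring double bond, and C6 bears its hydrogen and O1.

One level throughout, B3LYP-D3(BJ)/def2-SVP, gas phase, geometries and harmonic frequencies included; in this class one molecule passes through the saddle point; each barrier is taken from the minimum at the reactant end of the path. Vibrations keep half a quantum each even at absolute zero: the zero-point energy; its change on the way to the saddle point goes into the barrier.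

-0.5 kcal/mol: that is the correction of this step, whose barrier is 49.0 kcal/mol in electronic energy and 48.5 kcal/mol with zero-point energy.

The class is counted over 108 steps: their median correction is -0.9 kcal/mol, and four in five of them fall between -1.6 kcal/mol and -0.3 kcal/mol; the step told here lies inside that range.

A margin of 0.7 kcal/mol around the electronic barrier less 0.9 kcal/mol took in at least four in five of these steps: keep it for a further step.

Checked on this step itself: 48.1 kcal/mol from the rule, 48.5 kcal/mol from the calculation, a distance of 0.4 kcal/mol, inside the margin.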